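`o1[cH:9][cH:6][cH:2][cH:1]1.O=C/[CH:7]=[CH:4]/Cl`

Take a look at the two reactions as drawn. In both, furan, `[cH:2]1[cH:6][cH:9]o[cH:1]1`, meets a partner with a carbon-carbon double bond between C7 and C4. C7 carries the aldehyde group. C4 carries the group that we change: chlorine in `O=C/[CH:7]=[CH:4]/Cl`, a trifluoromethyl group in `O=C/[CH:7]=[CH:4]/C(F)(F)F`. What has to happen? Two bonds form, C9-C7 and C1-C4, and C7-C4 drops to a single bond. Where does the change sit, then? Directly on C4, an atom that gains a bond.

What might you expect with only the structures in hand? Let us hear a forecaster who had seen no energies. The forecaster reasoned that the trifluoromethyl group would pull electron density out of the double bond with no lone pair to push back. Chlorine should withdraw as well, but its lone pairs should donate into the double bond and cancel part of that pull. The forecaster thought the size of the trifluoromethyl group would push the other way. That effect was expected to offset only part of the electronic gain. The forecaster concluded that the trifluoromethyl member would have the lower barrier, and it guessed a size for the gap too.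

Now the calculation. Unless something else is named, an energy here is an electronic energy at ωB97M-V/def2-TZVP on geometries from B3LYP-D3(BJ)/def2-SVP in the gas phase, and a barrier is counted from the separated molecules. On the direction of the effect, the blind forecast that the trifluoromethyl member would have the lower barrier holds: the barrier in electronic energy above the separated molecules at ωB97M-V/def2-TZVP//B3LYP-D3(BJ)/def2-SVP in the gas phase for the trifluoromethyl member, 14.9 kcal/mol, is lower than that for the chloro member, 19.7 kcal/mol. The blind forecast of 1.5 kcal/mol for the gap by which the trifluoromethyl member would lie below the other, both barriers taken in electronic energy above the separated molecules at ωB97M-V/def2-TZVP//B3LYP-D3(BJ)/def2-SVP in the gas phase, came out 3.3 kcal/mol too small. How far apart are the two barriers, then? The barrier in electronic energy above the separated molecules at ωB97M-V/def2-TZVP//B3LYP-D3(BJ)/def2-SVP in the gas phase of the chloro member lies 4.8 kcal/mol above that of the trifluoromethyl member.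

Now open up each transition state. The varied group stands on C4. The bond to ask about next is C1-C4. How long is it? C1-C4 at the transition state of the trifluoromethyl member, 1.91 Å, is longer than that bond at the transition state of the chloro member, 1.83 Å. And how far has it come? The bond orders are of Wiberg's kind, in the IAO basis, at B3LYP-D3(BJ)/def2-SVP. The share of its change in bond order that C1-C4 has made at the transition state of the trifluoromethyl member, 59%, is smaller than that at the transition state of the chloro member, 65%.

Then comes C9-C7, the other new bond, at the aldehyde end. How long is this one? C9-C7 at the transition state of the trifluoromethyl member, 2.48 Å, is shorter than that bond at the transition state of the chloro member, 2.58 Å. How far has it come? The share of its change in bond order that C9-C7 has made at the transition state of the trifluoromethyl member, 27%, and that at the transition state of the chloro member, 25%, are about the same.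

Within each member, which bond is further along? C1-C4 is further along than C9-C7 at the transition state of the chloro member, and at the transition state of the trifluoromethyl member, C1-C4 is further along than C9-C7. Where on the path do the two saddle points stand? The transition state is central in both members. And where does the step end? The reaction energy in electronic energy between the separate, relaxed molecules of the two sides at ωB97M-V/def2-TZVP//B3LYP-D3(BJ)/def2-SVP in the gas phase for the chloro member, -11.5 kcal/mol, is higher than that for the trifluoromethyl member, -15.5 kcal/mol.

Does the C9-C7 distance go along with the barrier here?

In this pair the lower barrier in electronic energy above the separated molecules at ωB97M-V/def2-TZVP//B3LYP-D3(BJ)/def2-SVP in the gas phase goes with the shorter C9-C7 distance at the transition state.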